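Which bonds change in this step? Here is the drawing: `CN1C[C:2](=[O:7])c2ccccc2S1(=O)=O.[FeH2:8]<-1<-2(<-[C-]#[O+])<-[P:5](c3ccccc3)(c3ccccc3)CC[NH:1]1CC[P:6]2(c1ccccc1)c1ccccc1>>CN1C[C@H:2]([O-:7])c2ccccc2S1(=O)=O.[FeH+:8]<-1<-2(<-[C-]#[O+])<-[P:5](CC[NH:1]2CC[P:6]1(c1ccccc1)c1ccccc1)(c1ccccc1)c1ccccc1`. As drawn, C2-H8a forms while Fe8-H8a breaks. What happens here is the shift of a hydride from a pincer complex of iron to a carbonyl group, as far as the ion pair. H8a is the atom that travels, leaving Fe8 and ending on C2. OrbMol v2 (a neural network potential) gave both energies and geometries.

Read the metal first. At the start Fe8 carries carbon monoxide and an amine pincer with two diphenylphosphino arms. Each arm runs from N1 through an ethylene chain to a phosphorus, P5 or P6, and each of these phosphorus atoms carries phenyl groups. Fe8 also carries H8b and H8a, and N1 carries H1.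

Now read the partner. It is a ketone: C2 bears O7 and sits in a ring with a sulfonyl group and a nitrogen that carries a methyl group, and that ring is fused to a benzene ring. In the end drawing C2 carries the former H8a and O7, O7 has a negative charge, and Fe8 has a positive charge. C2 is drawn there as a stereocentre, while H8b, the carbon monoxide and the pincer remain on Fe8.

The drawing leaves some things open. Do the partners begin apart? At the start the two drawn molecules form one complex. What becomes of H1? H1 stays on N1, and at the end it holds O7 in an ion pair, and its own move was not followed. Does H8a lose all contact with the metal at the finish? At the end H8a still bridges to Fe8, although the drawing gives no bond. Which spin state applies? All three points were computed with paired spins, as a singlet.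

Now to the shape of the crossing, beginning with the travelling hydrogen. At the top C2-H8a comes to 1.59 Å, and Fe8-H8a is 1.64 Å at the top. Then look at the carbonyl group and its neighbour on the pincer. O7-C2 comes to 1.25 Å at the top, and at the top O7···H1 comes to 2.07 Å. N1-H1 is 1.03 Å at the top. The bonds around the iron complete the picture. Fe8-H8b is 1.53 Å at the top, and at the top Fe8-N1 stands at 2.07 Å. Fe8-P5 is 2.21 Å at the top, and at the top Fe8-P6 comes to 2.19 Å. Bond lengths at the start and the end are left out, as too few were checked.

Energies come last. OrbMol v2 imitates ωB97M-V/def2-TZVPD; a small network taught at that level on similar steps corrected its electronic energies. Electronic energies hold no zero-point energy, and a hydrogen moves in this step. Values are gas-phase electronic energy, measured from the starting minimum. The forward step takes a climb of 6.1 kcal/mol to the saddle point. The barrier starts from one arrangement and conformer of the partners, and a lower one is not ruled out. The end lies 2.4 kcal/mol above the start, which leaves 3.7 kcal/mol for the reverse step.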